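`[CH2:9]=[O+:6][O-:4].CC(C)(C)[CH:8]=[CH2:1]`

A tert-butyl group sits on C8 of the alkene `CC(C)(C)[CH:8]=[CH2:1]`, and the other alkene carbon, C1, is a methylene end with no substituent. In `[CH2:9]=[O+:6][O-:4]` the methylene carbon C9 is double-bonded to O6, which bears the formal positive charge, and O6 is joined to O4, which bears the formal negative charge. The step as drawn is `[CH2:9]=[O+:6][O-:4].CC(C)(C)[CH:8]=[CH2:1]>>CC(C)(C)[C@@H:8]1[CH2:9][O:6][O:4][CH2:1]1`. As drawn, from left to right, this step is a 1,3-dipolar cycloaddition of a carbonyl oxide to an alkene. The product side holds one molecule, `CC(C)(C)[C@@H:8]1[CH2:9][O:6][O:4][CH2:1]1`, a saturated five-membered ring of three carbons and two oxygens. Two bonds form: C9-C8 joins the methylene carbon of the carbonyl oxide to the alkene carbon that bears the tert-butyl group, and O4-C1 joins the negatively charged oxygen to the methylene end of the alkene. C9-O6 drops to a single bond, and C8-C1 drops to a single bond. No bond breaks as drawn, and both formal charges are gone on the product side. C8, with the tert-butyl group on it, is drawn with a stereo mark but is not a stereocentre: its two ring branches differ only in their labels. Everything here is at B3LYP-D3(BJ)/def2-SVP in the gas phase, the geometries and harmonic frequencies too; the class is one in which two molecules become one; for both reaction energies the reactant side's energy is taken off the product side's: a difference between the separate, relaxed molecules of the two sides. A correction of +5.5 kcal/mol leads from this step's reaction energy of -66.7 kcal/mol in electronic energy to -61.2 kcal/mol with zero-point energy. Every vibration keeps some energy even at absolute zero, its zero-point energy; one molecule made from two has more vibrations than the two had together. Whatever the class, over 22,029 computed steps in which two molecules become one, the largest with 28 non-hydrogen atoms, the median correction is +4.5 kcal/mol, four in five from +3.4 kcal/mol to +5.6 kcal/mol; a step of an unknown class can go by this: add 4.5 kcal/mol to its electronic reaction energy, give or take 1.1 kcal/mol. That count is mostly of cycloadditions, though, and a whole class of any kind can lie outside its margin. Among 241 counted steps of this class the median correction is +5.1 kcal/mol; +4.5 kcal/mol to +5.5 kcal/mol holds four in five; this step's own correction lies at the upper end of that range. The reaction energy with zero-point energy of a further step of this class is estimated by its electronic reaction energy plus 5.1 kcal/mol, the margin being 0.6 kcal/mol (how far that range reaches from its median); it is the correction's spread that the margin measures: how accurate the reaction energy is at this level is another matter. Here the rule by the count of molecules yields -62.2 kcal/mol and the calculation -61.2 kcal/mol: a gap of 1.0 kcal/mol, inside that rule's margin of 1.1 kcal/mol. Worked with the class's median, -66.7 kcal/mol plus 5.1 kcal/mol comes to -61.6 kcal/mol, 0.4 kcal/mol from the computed -61.2 kcal/mol, inside the class's margin of 0.6 kcal/mol; here the class's rule comes nearer.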